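`COC(=O)[C:1]1(C(=O)OC)[CH2:6][N:5]1c1ccncc1`

C1-C6 and N5-C6 are the two bonds at issue in `COC(=O)[C:1]1(C(=O)OC)[CH2:6][N:5]1c1ccncc1>>COC(=O)[C-:1](C(=O)OC)[N+:5](c1ccncc1)=[CH2:6]`: C1-C6 breaks, and N5-C6 rises to a double bond. As drawn, from left to right, this step is a ring opening of an aziridine to an azomethine ylide. The reactant is a neutral three-membered ring built from the carbons C1 and C6 and the nitrogen N5. C1 is a quaternary ring carbon: besides its two ring neighbours it carries two methyl ester groups, each joined to it through the carbonyl carbon. C6 is the ring methylene carbon, with two hydrogens and with C1 and N5 as its neighbours. N5 is a tertiary amine nitrogen, and its third substituent is a pyridine ring, attached through the ring carbon para to the pyridine nitrogen. One molecule enters the step, and no second partner takes part: reactant and product are isomers. C1-C6 is the ring bond that joins the two carbons. The bond between C1 and N5 stays in place, as does the link from N5 to the pyridine ring, and the two ester groups stand unchanged on C1. The product, `[CH2:6]=[N+:5](c1ccncc1)[C-:1](C(=O)OC)C(=O)OC`, is an open chain with N5 at its centre. New in it is the double bond N5-C6, which makes C6 a methylene end. N5 now bears a formal positive charge, and C1 bears a formal negative charge beside its two ester groups. These two formal charges cancel, and the product is neutral overall.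
The geometries come from B3LYP-D3(BJ)/def2-SVP; the barriers, electronic energies in the gas phase, count from the reactant at its lowest located minimum. This step's barrier is 29.4 kcal/mol at B3LYP-D3(BJ)/def2-SVP and 35.8 kcal/mol at ωB97M-V/def2-TZVP: it moves by +6.4 kcal/mol. In its class, 57 steps computed alike, the same change comes to +8.1 kcal/mol in the median and to between +7.3 kcal/mol and +8.3 kcal/mol in eight of ten: this step lies under the lower end of that span. Add the class's median to a barrier at B3LYP-D3(BJ)/def2-SVP: in eight of ten or more of these steps the sum lay within 0.8 kcal/mol of the barrier at ωB97M-V/def2-TZVP; on a next step of the class allow for as much. Tried on this step: 37.5 kcal/mol expected, 35.8 kcal/mol found at ωB97M-V/def2-TZVP: off by 1.7 kcal/mol, outside the allowance.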